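For the step `C=C[CH2:4][C:5](=[C:9]=N)[NH2:1]>>[H]/N=[C:9](/[C-:5]=[NH2+:1])[CH2:4]C=C`, which bonds change, what is its barrier, and how does that barrier depend on the kind of calculation, also for a next step of its class?

C4-C9 has to be made and C4-C5 has to be broken. By its class are meant the steps of two public data sets, computed anew, that share its pattern of bonds formed, broken and changed in order between the same elements.

The reactant, `C=C[CH2:4][C:5]([NH2:1])=[C:9]=N`, is a ketenimine: C5, C9 and a terminal nitrogen form a chain joined by two consecutive double bonds, and the terminal nitrogen carries one hydrogen. C5 bears two groups, the amino group of N1 and the allyl group, which is attached through its methylene carbon C4. C9 carries neither a hydrogen nor a substituent, and its two neighbours are C5 and the terminal nitrogen. Beyond C4 stands a vinyl group, whose carbon-carbon double bond stays untouched and holds no labelled atom. The molecule as drawn is neutral and has no ring.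

The change is a shift of the allyl group from C5 to its neighbour C9. C4 keeps its two hydrogens and its vinyl group and exchanges one carbon partner for another, and it is the one atom that does so. At the saddle point C4, C5 and C9 form a ring of three atoms, and C5-N1 lies outside it. C5-C9 drops to a single bond and C5-N1 rises to a double bond.

In the product, `[H]/N=[C:9](/[C-:5]=[NH2+:1])[CH2:4]C=C`, C9 bears the allyl group through the new bond and remains doubly bonded to the terminal nitrogen. C5 has no hydrogen and carries a formal negative charge, while N1, with its two hydrogens, carries a formal positive charge, so the open chain is drawn with separated charges and no net charge.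

Barriers from the minimum at the reactant end of the path, in electronic energy, in the gas phase, on geometries optimised at B3LYP-D3(BJ)/def2-SVP. From B3LYP/def2-SVP to B3LYP-D3(BJ)/def2-SVP this step's barrier goes from 49.6 kcal/mol to 48.9 kcal/mol: by -0.7 kcal/mol. Of its class 116 steps are computed alike: for them that move has a median of -0.1 kcal/mol, and eight of ten lie between -0.6 kcal/mol and +0.3 kcal/mol: this step lies under the lower end of that span. Between B3LYP/def2-SVP and B3LYP-D3(BJ)/def2-SVP the class's median move is small, -0.1 kcal/mol: on a next step of this class computed alike it is the allowance that counts: 0.5 kcal/mol around the barrier at B3LYP/def2-SVP with the median added, as in eight of ten or more of these steps. This step's own sum, 49.5 kcal/mol, misses its barrier at B3LYP-D3(BJ)/def2-SVP by 0.6 kcal/mol: more than the allowance; without the median added the miss is 0.7 kcal/mol; this step is one of the 116 steps counted.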